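The bonds to make and break are read from `CO[C:3]1=[CH:8][CH2:4][S:1][CH:9]=[CH:2]1>>CO/[C:3]([CH:8]=[CH2:4])=[CH:2]/[CH:9]=[S:1]`: S1-C4 breaks, and no new bond joins two atoms that were apart. As drawn, from left to right, this step is a six-electron ring opening of a 2H-thiopyran, in which the bond from sulfur to the saturated ring carbon breaks, to an open-chain thiocarbonyl compound with a cis middle double bond.

What does the reactant hold at the reacting atoms? Its six-membered ring runs S1, C4, C8, C3, C2, C9 and back to S1. C4 is the methylene carbon between S1 and C8, and C3 bears the methoxy group. Double bonds join C3 to C8 and C2 to C9.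

Which bonds are new in the product? S1-C9, C4-C8 and C3-C2 each rise to a double bond; C8-C3 and C2-C9 each drop to a single bond. S1 is now bonded to C9 alone, as a thiocarbonyl sulfur, and C4 is a terminal methylene end.

The geometries come from B3LYP-D3(BJ)/def2-SVP; the barriers, electronic energies in the gas phase, count from the reactant at its lowest located minimum. +0.8 kcal/mol: by so much this step's barrier moves from M06-2X/def2-TZVP, 27.5 kcal/mol, to ωB97M-V/def2-TZVP, 28.3 kcal/mol. The median move among 290 steps of its class computed alike is +1.2 kcal/mol; eight of ten moves range from +0.8 kcal/mol to +1.4 kcal/mol: this step lies at the lower edge of that span. The ωB97M-V/def2-TZVP barrier of a next step computed alike is estimated from its M06-2X/def2-TZVP barrier by adding the class's median, and 0.4 kcal/mol is the allowance: in eight of ten cases or more a counted step stayed within the allowance. 0.8 kcal/mol is this step's miss with nothing added, 0.4 kcal/mol its miss with the median added (27.5 kcal/mol gives 28.7 kcal/mol, against 28.3 kcal/mol at ωB97M-V/def2-TZVP); the second is within the allowance. This step belongs to the 290 steps counted.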